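`CC(C)/[CH:2]=[S+:9]/[O-:8].C[C:4](c1ccoc1)=[CH2:6]`

The bonds I have to make are C2-C6 and O8-C4, and I read them off the drawing: `CC(C)/[CH:2]=[S+:9]/[O-:8].C[C:4](c1ccoc1)=[CH2:6]>>CC(C)[C@@H:2]1[S:9][O:8][C@@:4](C)(c2ccoc2)[CH2:6]1`. Two bonds form. C2-S9 drops to a single bond. C6-C4 drops to a single bond. C2 carries the isopropyl group. C4 carries the methyl group and the furan ring, and C6 is the methylene end. I close the new ring through C2, S9, O8, C4 and C6, so the product holds a ring of five atoms. The step drawn here, read from left to right, is a 1,3-dipolar cycloaddition of a sulfine (a thiocarbonyl oxide) to an alkene.

Now I fix the geometries. The saddle point and the minima on both sides are optimised at B3LYP-D3(BJ)/def2-SVP, in the gas phase. At that saddle point the reacting atoms form a ring of five atoms, and its shape is endo. Every other level here is a single point on those geometries. I have three questions. How high is the barrier at the geometry's own level? What do the other levels give for this saddle point? How far does each lie from the geometry's own number?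

Barriers are counted from the separated molecules; unless something else is named they are given in electronic energy, in the gas phase, at B3LYP-D3(BJ)/def2-SVP. I begin at home, where the calculation has a barrier in electronic energy above the separated molecules at B3LYP-D3(BJ)/def2-SVP in the gas phase that comes to 6.4 kcal/mol. Next on my list comes a barrier in electronic energy above the separated molecules at B3LYP/6-31G(d)//B3LYP-D3(BJ)/def2-SVP in the gas phase that comes to 17.0 kcal/mol. The remaining level gives a barrier in electronic energy above the separated molecules at M06-2X/def2-TZVP//B3LYP-D3(BJ)/def2-SVP in the gas phase that comes to 16.9 kcal/mol.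

Now the step as a whole, from one side of the arrow to the other. I write down a reaction energy of -43.8 kcal/mol in electronic energy between the separate, relaxed molecules of the two sides at B3LYP-D3(BJ)/def2-SVP in the gas phase. Next I note a reaction energy of -32.8 kcal/mol in electronic energy between the separate, relaxed molecules of the two sides at B3LYP/6-31G(d)//B3LYP-D3(BJ)/def2-SVP in the gas phase. Then I have a reaction energy of -36.2 kcal/mol in electronic energy between the separate, relaxed molecules of the two sides at M06-2X/def2-TZVP//B3LYP-D3(BJ)/def2-SVP in the gas phase.

I set each barrier against the geometry's own level now, in the same order. In electronic energy in the gas phase, the change from B3LYP-D3(BJ)/def2-SVP to B3LYP/6-31G(d)//B3LYP-D3(BJ)/def2-SVP raises the barrier, counted from the separated molecules, by 10.7 kcal/mol. I keep that reference for the remaining level: in electronic energy in the gas phase, the change from B3LYP-D3(BJ)/def2-SVP to M06-2X/def2-TZVP//B3LYP-D3(BJ)/def2-SVP raises the barrier, counted from the separated molecules, by 10.5 kcal/mol. Endo and exo go by the alkene's methyl group here, and not by its aryl group.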